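`COc1ccc2nc(C)cc(NC(=O)CN3C[C@H]([CH2:8][N:4]4[CH2:2][CH2:1][N:7]([CH:3](C)C)[CH2:5][CH2:6]4)OC3=O)c2c1`

The part that moves is the piperazine ring, which runs N4-C2-C1-N7-C5-C6 and closes from C6 back onto N4, in this molecule: `COc1ccc2nc(C)cc(NC(=O)CN3C[C@H]([CH2:8][N:4]4[CH2:2][CH2:1][N:7]([CH:3](C)C)[CH2:5][CH2:6]4)OC3=O)c2c1`. The step is a piperazine ring passing out of its chair. The ring carbons are plain methylene groups, C2 and C1 along one side, C5 and C6 along the other. Each ring nitrogen carries a single substituent. On N7 sits an isopropyl group, attached through its methine carbon C3. On N4 sits the methylene C8, which leads to the oxazolidinone ring, and from there an acetamide link runs to a quinoline bearing a methyl and a methoxy group. That whole arm rides along on C8 while the piperazine folds. No bond forms or breaks, and both ends of the path carry the same drawing. The geometries and energies were computed with a neural network potential named OrbMol v2. The drawing leaves several things open. Which chair does the ring start from, and where do its two substituents point? What shape does it reach at the far end? Does each nitrogen change its geometry on the way, and do the two nitrogens move together? Does the ring pucker more deeply as it goes? What does the step cost in energy, and what does the return cost?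

The chair is the one in which C3 on N7 is equatorial and C8 on N4 is equatorial. From the chair the ring moves to a twist-boat. Take the nitrogens first. In the chair the sum of the three bond angles at N7 is about 335°, at the saddle point 348°, in the twist-boat about 340°. The angle sum at N4 is about 335° in the chair, 335° at the saddle point and about 345° in the twist-boat. The ring's puckering amplitude moves from 0.59 Å through 0.59 Å in the transition structure to 0.75 Å. The potential stands in for ωB97M-V/def2-TZVPD. Now for the energies along this path. The zero is the starting form, in gas-phase electronic energy. The chair reaches the saddle point over a barrier of 12.3 kcal/mol. The barrier comes from a single starting conformer. The end lies 7.2 kcal/mol above the start. The twist-boat holds the ring behind a return barrier of 5.1 kcal/mol. This is the first leg of a ring inversion; the way on to the other chair was not computed.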